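Look at the drawing with me: `CC[C:2]#[N+:6][O-:7].CCO[C:5](C)=[CH2:9]>>CCO[C@:5]1(C)[C:2](CC)=[N:6][O:7][CH2:9]1`. Partner A is `CC[C:2]#[N+:6][O-:7]`, which bears C2, N6 and O7, and partner B is `[CH2:9]=[C:5](C)OCC`, which bears C5 and C9. What sits on the reacting atoms? C2 carries an ethyl group and is triple-bonded to N6, which bears O7, with a formal positive charge on N6 and a formal negative charge on O7. C5 carries a methyl group and an ethoxy group, while C9 is a bare methylene end. As drawn, from left to right, this step is a 1,3-dipolar cycloaddition of a nitrile oxide to an alkene.

Now, what has to change? Two bonds have to form, C2-C5 and O7-C9, so a ring of five atoms closes. In the drawn product, C5-C9 drops to a single bond and C2-N6 drops to a double bond. That leaves you with three questions. Does an intermediate lie between the two ends? Which partner gives electrons? And what does it cost to bend each partner into shape?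

Go to the saddle point. By bond order is meant the Wiberg bond order in the IAO basis, by charge the IAO charge. The optimised structure has lengths of 2.14 Å for C2-C5 and 2.26 Å for O7-C9 at the transition state. How far has each new bond come? C2-C5 stands at 36% of its change in bond order, and O7-C9 stands at 29% of its change in bond order. What about the bonds of the old frame? Here you find a C2-N6 bond order of 2.07 and a C5-C9 bond order of 1.50. So where are we on the path? The saddle point is early. And the intermediate? The path runs in one stage.

Next, the electrons. Partner B has given up 0.07 e of charge at the transition state, and partner A has taken up 0.07 e of charge at the transition state.

How high is the climb, then? Here the level is B3LYP-D3(BJ)/def2-SVP in the gas phase, energies are told in electronic energy with zero-point energy and a barrier is measured from the complex of the two partners, save where something else is named. The calculation puts the climb at a 21.6 kcal/mol barrier at B3LYP-D3(BJ)/def2-SVP in the gas phase, in electronic energy with zero-point energy, above the complex of the two partners. What about the bending? The electronic distortion energy of partner B at B3LYP-D3(BJ)/def2-SVP in the gas phase, 10.1 kcal/mol, is smaller than that of partner A, 25.0 kcal/mol. Against that cost stands an electronic interaction energy of -19.6 kcal/mol between the two distorted partners at the transition state at B3LYP-D3(BJ)/def2-SVP in the gas phase. And where does the step end? The path closes with a -27.0 kcal/mol reaction energy at B3LYP-D3(BJ)/def2-SVP in the gas phase, in electronic energy with zero-point energy, between the minima at the two ends of the path. With the geometries unchanged, a better level, ωB97M-V/def2-TZVP, gives this step a reaction energy of -35.8 kcal/mol with zero-point energy.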